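Let us put the step on the board and read it slowly: `C[C:1](=O)[O:5]/[CH:2]=[N:4]/C(F)(F)F>>C[C:1](=O)[N:4](C(F)(F)F)[CH:2]=[O:5]`. The forecaster thought of a single concerted transfer as the only sensible path. The forecaster pictured C1, O5, C2 and N4 in one cyclic arrangement. The step drawn here, read from left to right, is a Mumm rearrangement.

On the left, C1 is the acetyl carbon and is bonded to O5, O5 is bonded to C2, and C2 carries a double bond to N4, which bears the trifluoromethyl group. On the right, C1 is bonded to N4, C2 is a formyl carbon with a double bond to O5, and N4 still bears the trifluoromethyl group. So N4-C1 forms and O5-C1 breaks, while C2-O5 rises to a double bond and C2-N4 drops to a single bond.

What should such a step cost? Poor overlap between the nitrogen lone pair and the carbonyl carbon should push the barrier up. The forecaster reasoned that the trifluoromethyl group would make N4 a weak nucleophile and that this would raise the barrier further. The forecaster argued that the acetyl oxygen would help the developing tetrahedral character at C1. The forecaster expected the product, with its genuine carbonyl at C2, to be the more stable end and to give the step a push. All of this should settle on one figure for the barrier.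

And the geometry? The forecaster reasoned that a tight ring would hold C1 roughly midway between N4 and O5. Both N4-C1 and O5-C1 should be stretched and of similar length at the transition state. The forecaster expected N4-C1 to be slightly longer than O5-C1 because nitrogen would be the poorer partner. The forecaster judged the transition state central.

Now we turn to the calculation, and we take the geometry first. The saddle point we are after carries a single imaginary frequency of 312i cm-1. Of the stretching of the two forming and breaking bonds in the imaginary mode, O5-C1 makes up 65%.

We begin with the bond that has to go, and the calculation has O5-C1 measuring 1.42 Å at the reactant end of the path. Next comes O5-C1 measuring 1.91 Å at the transition state. The forecast of 1.80 Å for O5-C1 came out 0.11 Å too short, which counts as a hit.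

On the nitrogen side, the new bond finishes as N4-C1 measuring 1.45 Å at the product end of the path. Back along the path we find N4-C1 measuring 1.96 Å at the transition state. The forecast of 1.90 Å for N4-C1 came out 0.06 Å too short, which counts as a hit.

To follow the bonds along the path we need a scale: charges are IAO charges and bond orders are Wiberg bond orders in the IAO basis, at B3LYP-D3(BJ)/def2-SVP. The two bonds at C1 show an N4-C1 bond order of 0.36 at the transition state and an O5-C1 bond order of 0.35. The two bonds at C2 show a C2-O5 bond order of 1.46 and a C2-N4 bond order of 1.45. N4-C1 has covered 36% of the way to its product bond order, and O5-C1 has covered 61% of the way to its product bond order. At the transition state, N4-C1 is less advanced than O5-C1. On average the two forming and breaking bonds stand at 48% of their change in bond order at the transition state. The calculation assigns a synchronicity of 0.75 at the transition state. The blind forecast that the transition state would be central holds: the transition state is central.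

What do the atoms at the breaking bond carry? For O5 we have a charge of -0.31 e on O5 at the reactant end of the path and a charge of -0.42 e on O5 at the transition state. For C1 the pair is a charge of 0.54 e on C1 at the reactant end of the path and a charge of 0.52 e on C1 at the transition state.

Now the energies. What follows is electronic energy with zero-point energy at ωB97M-V/def2-TZVP on geometries from B3LYP-D3(BJ)/def2-SVP in the gas phase wherever nothing else is named, with each barrier counted from the minimum at the reactant end of the path. Across the whole step the calculation arrives at a reaction energy of -7.2 kcal/mol in electronic energy with zero-point energy between the minima at the two ends of the path at ωB97M-V/def2-TZVP//B3LYP-D3(BJ)/def2-SVP in the gas phase.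

What happens with a surrounding medium switched on? Going from the gas phase to the SMD (solvation model based on density) continuum model of acetonitrile at B3LYP-D3(BJ)/def2-SVP, in electronic energy, moves the barrier, counted from the reactant at its lowest located minimum, by 0.8 kcal/mol, which counts as about the same. Going from the gas phase to the SMD (solvation model based on density) continuum model of toluene at B3LYP-D3(BJ)/def2-SVP, in electronic energy, moves the barrier, counted from the reactant at its lowest located minimum, by 0.9 kcal/mol, which counts as about the same.

What remains is the height of the climb. The barrier in electronic energy with zero-point energy above the minimum at the reactant end of the path in the gas phase, always with the saddle point and the minima on both sides as optimised at B3LYP-D3(BJ)/def2-SVP, comes to 18.6 kcal/mol at B3LYP-D3(BJ)/def2-SVP, 18.6 kcal/mol at PBE0-D3(BJ)/def2-TZVP, 21.2 kcal/mol at ωB97X-D/def2-SVP, 20.7 kcal/mol at ωB97X-D/def2-TZVP and 20.3 kcal/mol at ωB97M-V/def2-TZVP. The blind forecast of 38.0 kcal/mol for the barrier in electronic energy with zero-point energy above the minimum at the reactant end of the path at ωB97M-V/def2-TZVP//B3LYP-D3(BJ)/def2-SVP in the gas phase came out 17.7 kcal/mol too high.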